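`[cH:1]1cc(=O)c2[c:10]([n:4]1-[c:2]1[c:3]([CH3:5])cc(c[cH:9]1)N)[cH:7]cn(Cc1ccc(cc1)Cl)c2=O`

I begin with the neighbours of the bond N4-C2, and I put the whole drawing in front of me: `[cH:1]1cc(=O)c2[c:10]([n:4]1-[c:2]1[c:3]([CH3:5])cc(c[cH:9]1)N)[cH:7]cn(Cc1ccc(cc1)Cl)c2=O`. Of the four atoms beside the axis, C3 bears a methyl group, C9 bears a hydrogen, C10 belongs to a fused ring and C1 bears a hydrogen. The neural network potential OrbMol v2 gave both geometries and energies.

I trace the ring of C2 first. It is a benzene ring, and an amino group sits on the carbon opposite C2. Then I trace the ring of N4. It has six atoms, with a carbonyl group opposite N4. It shares an edge with a second ring of six atoms, and C10 lies on that edge. The second ring carries its own carbonyl group and a nitrogen with a benzyl group. That benzyl group has a chlorine on its far ring carbon. All of this sits away from the bond N4-C2.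

I read the labels with care. H7 sits on the ring carbon bonded to C10. H5 belongs to the methyl group on C3. H9 and H1 are the hydrogens of C9 and C1. The start and the end share one drawing, and the bond N4-C2 joins the two halves. The step is a turn about the bond between two aromatic rings, through the flat form. Going through the plane brings C10 past C9 and C1 past C3.

The drawing leaves me with questions. What angle do the ring planes make at each stage? How tightly do the hydrogens meet? Does the bond N4-C2 stretch? Does the angle at C2 bend? What does the passage cost, and do the two ends differ in energy?

I take the shape first. The angle between the two ring planes goes from about 85° at the outset to 8° at the top and to about 85° at the finish. At the top the torsion angle C10-N4-C2-C3 comes to 164°. Where C10 passes C9, H7···H9 closes to 1.93 Å at the top. At the top, where C1 meets C3, H1···H5 is down to 1.98 Å. At the top N4-C2 is 1.45 Å; it is 1.44 Å at the outset and 1.44 Å at the finish. The angle N4-C2-C9 stays at 120° throughout. The potential mimics ωB97M-V/def2-TZVPD.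

That settles the geometry, and I move on. The measure is gas-phase electronic energy, from the starting form. The turn passes through a saddle point 26.1 kcal/mol above the start. The path started from a single initial conformer. End minus start comes to 0.2 kcal/mol, and the two count as level. A second flat form, C10 beside C3, was left out.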